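On the reacting atoms of `C[C:8]1=[CH:6][CH2:1][O:7][S@:3](=O)[CH2:2]1>>C[C:8]([CH:6]=[CH2:1])=[CH2:2].O=[S:3]=[O:7]` the drawing shows a methyl group on C8 and a second, doubly bonded oxygen on S3. The step drawn here, read from left to right, is a retro-hetero-Diels-Alder loss of sulfur dioxide from a sultine to a diene. The sultine `C[C:8]1=[CH:6][CH2:1][O:7][S@:3](=O)[CH2:2]1` is a ring of six atoms, four carbons, one oxygen and one sulfur, which read round as C8, C6, C1, O7, S3, C2. C8 and C6 share the one carbon-carbon double bond of the ring, and C6 bears one hydrogen. C1 and C2 are methylene carbons: C1 stands between C6 and O7, and C2 between S3 and C8. S3 is bonded to O7, to C2 and to its doubly bonded oxygen, and it is drawn as a stereocentre. Two bonds break in this step, and both lie in the ring: C2-S3, between a methylene carbon and sulfur, and C1-O7, between the other methylene carbon and the ring oxygen. No new bond forms between atoms that are apart in the reactant; every remaining change is one of order along bonds already drawn. C2-C8 rises to a double bond, C6-C1 rises to a double bond, and C8-C6 drops to a single bond. O7-S3 rises to a double bond. The four ring carbons leave as the open chain of the diene `[CH2:1]=[CH:6][C:8](=[CH2:2])C`, with new methylene ends at C1 and C2, the methyl group on C8 and the hydrogen on C6. S3 leaves in sulfur dioxide `O=S=O`, where it bears two doubly bonded oxygens. Geometries from B3LYP-D3(BJ)/def2-SVP; on them electronic energies in the gas phase, barriers from the reactant at its lowest located minimum. The barrier of this step: 19.4 kcal/mol at B3LYP-D3(BJ)/def2-SVP; 23.3 kcal/mol at ωB97M-V/def2-TZVP; the move, +3.9 kcal/mol. The 78 steps of its class computed alike show +5.6 kcal/mol in the median for that change, eight of ten between +3.5 kcal/mol and +8.1 kcal/mol: this step lies inside that span. For a next step of this class computed alike: add the class's median to the barrier at B3LYP-D3(BJ)/def2-SVP and allow for 2.5 kcal/mol: so near the sum came to the barrier at ωB97M-V/def2-TZVP in eight of ten or more of these steps. Tried on this step: 25.0 kcal/mol expected, 23.3 kcal/mol found at ωB97M-V/def2-TZVP: off by 1.7 kcal/mol, inside the allowance.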